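Which bonds have to be made and broken among the labelled atoms in `CC(C)(C)/[CH:8]=[N+:3](/C)[O-:2].FC(F)(F)[C:7]#[CH:9]>>CC(C)(C)[C@H:8]1[N:3](C)[O:2][CH:9]=[C:7]1C(F)(F)F`? As drawn, from left to right, this step is a 1,3-dipolar cycloaddition of a nitrone to an alkyne. The two bonds to make are C8-C7 and O2-C9. What is broken is one component of a multiple bond at each of two sites: C8-N3 drops to a single bond, and C7-C9 drops to a double bond. In the nitrone, C8 carries a tert-butyl group and one hydrogen and is double-bonded to N3. N3 carries a methyl group and a formal positive charge, and its other neighbour, O2, carries a formal negative charge. In the alkyne, C7 carries a trifluoromethyl group, and C9, the terminal carbon, carries one hydrogen. The product is a neutral five-membered ring running C8, N3, O2, C9, C7, with the formal charges gone from N3 and O2. C8 is drawn as a stereocentre in the product. One level serves throughout, B3LYP-D3(BJ)/def2-SVP, and the energies are electronic; each barrier stands above the separated molecules; the geometries are those optimised in the gas phase, and a solvent model enters by single-point energies on them. This step's barrier is 4.7 kcal/mol in the gas phase and 8.1 kcal/mol in a conductor-like polarizable continuum model of acetonitrile: a change of +3.4 kcal/mol. With 473 steps of this class counted, the median of the shifts is +3.8 kcal/mol, and +2.3 kcal/mol to +5.1 kcal/mol is the span of eight in ten; this step, itself counted, lies within that span. As for a further step of this class, its barrier in the gas phase plus 3.8 kcal/mol stands for the one in the conductor-like model of acetonitrile, plus or minus 1.5 kcal/mol (so far does the span reach from its median); no error of a continuum model is in that margin, only the spread of the shift. For the step at hand, 4.7 kcal/mol plus 3.8 kcal/mol gives 8.5 kcal/mol; computed in the conductor-like model of acetonitrile, the barrier is 8.1 kcal/mol, a distance of 0.4 kcal/mol, inside the margin; without the 3.8 kcal/mol of the rule the gap is 3.4 kcal/mol.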